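Notes to self on this step, starting from the drawing: `c1ccc([N+:6](=[CH2:2])[O-:8])cc1.Fc1ccc([C:4]#[CH:9])cc1>>Fc1ccc([C:4]2=[CH:9][O:8][N:6](c3ccccc3)[CH2:2]2)cc1`. Partner A is `[CH2:2]=[N+:6]([O-:8])c1ccccc1`, which bears C2, N6 and O8, and partner B is `[CH:9]#[C:4]c1ccc(F)cc1`, which bears C4 and C9. On partner A, N6 carries a phenyl ring and is bonded to both C2, a methylene end, and O8. On partner B, C4 carries a fluorine-bearing phenyl ring, and C9 carries one hydrogen. As drawn, from left to right, this step is a 1,3-dipolar cycloaddition of a nitrone to an alkyne.

What has to change? C2-C4 and O8-C9 form. As drawn, the product ring runs C4, C9, O8, N6, C2, which makes five atoms. C2-N6 drops to a single bond, and C4-C9 is drawn triple on the left and double on the right. The formal charges on N6 and O8 are gone on the right.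

Open questions: how long are the new bonds at the saddle point, and how far has each come? Does one new bond run ahead of the other?

The optimised transition state has lengths of 2.25 Å for C2-C4 and 2.08 Å for O8-C9 at the transition state, with the reacting atoms in a ring of five. The charges are IAO charges and the bond orders are of Wiberg's kind, in the IAO basis. In the calculation, the two forming bonds have made 30% of their change in bond order on average at the transition state, and at the transition state, C2-C4 and O8-C9 are about equally far along. The bonds already present carry a bond order of 1.39 for C2-N6 at the transition state, a bond order of 2.46 for C4-C9 and a bond order of 1.21 for N6-O8. The transition state is early, and along the path the bonds change in one stage.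

Which partner gives electrons? For the energies, unless the sentence names something else, read every energy as electronic energy at B3LYP-D3(BJ)/def2-SVP in the gas phase and every barrier as measured from the separated molecules. Among the frontier orbitals, the gap from the HOMO of partner A to the LUMO of partner B, 5.0 eV, and the gap from the HOMO of partner B to the LUMO of partner A, 5.0 eV, are about the same. In the charge count, partner A has given up 0.04 e of charge at the transition state, and partner B has taken up 0.04 e of charge at the transition state.

Next, what does it cost to bend each partner into shape, and what comes back? On the cost side, the electronic distortion energy of partner A at B3LYP-D3(BJ)/def2-SVP in the gas phase, 9.3 kcal/mol, and that of partner B, 9.8 kcal/mol, are about the same. Against that stands an electronic interaction energy of -12.9 kcal/mol between the two distorted partners at the transition state at B3LYP-D3(BJ)/def2-SVP in the gas phase.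

How high is the step? The calculation gives a barrier that comes to 6.3 kcal/mol above the separated molecules, in electronic energy at B3LYP-D3(BJ)/def2-SVP in the gas phase. And where does it end? The step closes with a -54.7 kcal/mol reaction energy between the separate, relaxed molecules of the two sides, in electronic energy at B3LYP-D3(BJ)/def2-SVP in the gas phase.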